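`O=[C:7]=[CH:3]Cl.CC(C)(C)C[CH:1]=[O:9]>>CC(C)(C)C[C@H:1]1[C@H:3](Cl)[C:7](=O)[O:9]1`

`O=[C:7]=[CH:3]Cl.COC(=O)OC[CH:1]=[O:9]>>COC(=O)OC[C@H:1]1[C@H:3](Cl)[C:7](=O)[O:9]1`

The two reactions shown share their class: either one, taken from left to right as drawn, is a [2+2] cycloaddition of a ketene with a carbonyl compound to a beta-lactone.

A single group separates the two reactions: a tert-butyl group in the tert-butyl member, a methoxycarbonyloxy group in the methoxycarbonyloxy member. On the left-hand side of each reaction stand two molecules: chloroketene, in which C3 bears the chlorine and is doubly bonded to C7, and an aldehyde, in which C1 is doubly bonded to O9. The aldehyde carries the changed group. On the right-hand side stands one molecule, a beta-lactone with a four-membered ring. In both reactions C3-C1 and C7-O9 are the new bonds, and the ring runs from C1 through C3, C7 and O9 back to C1. C3-C7 drops to a single bond, and C1-O9 drops to a single bond. The changed group stands on none of the atoms whose bonds change and on no atom next to O9. One methylene carbon separates it from C1, on the left-hand side and on the right-hand side alike. That methylene carbon holds the tert-butyl group through its central carbon, and the methoxycarbonyloxy group through an oxygen.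

Neither the kind of energy nor the level changes: each number is an electronic reaction energy at B3LYP-D3(BJ)/def2-SVP; right-hand side less left-hand side, taken between the separate, relaxed molecules of the two sides: that is either member's reaction energy; two reaction energies within 1.0 kcal/mol of each other are too close to call; otherwise the more negative one is named as the lower; reactants and products keep their gas-phase structures, and the solvent model is applied to these in a single-point calculation. The tert-butyl member's reaction energy in the gas phase amounts to -39.2 kcal/mol, the methoxycarbonyloxy member's to -39.3 kcal/mol, 0.1 kcal/mol from each other: no lower member is named. The reaction energies in a conductor-like polarizable continuum model of acetonitrile are -39.6 kcal/mol (the tert-butyl member) and -37.6 kcal/mol (the methoxycarbonyloxy member); the two differ by 2.0 kcal/mol, with the tert-butyl member the lower. Run the methoxycarbonyloxy member's reaction forwards and the tert-butyl member's backwards, on paper: the energy of that exchange is the methoxycarbonyloxy member's reaction energy less the tert-butyl member's. The step from the gas phase to the conductor-like model of acetonitrile changes the reaction energy of the tert-butyl member by -0.4 kcal/mol and that of the methoxycarbonyloxy member by +1.7 kcal/mol; that takes the difference from -0.1 kcal/mol to +2.0 kcal/mol: a change of 2.1 kcal/mol. For 461 counted pairs from 357 reactions of the class, this change of medium shifts a reaction energy by 0.5 kcal/mol and the difference within a pair by 0.3 kcal/mol, median sizes; in eight pairs out of ten the difference changes by at most 0.8 kcal/mol; for the 393 pairs that can be ranked in the gas phase, the ranking in the conductor-like model of acetonitrile is the same in 383, reversed in none and too close to call in 10; this pair is one of the pairs counted for the class. For one more pair from the class, the difference in the gas phase is kept as the estimate in the conductor-like model of acetonitrile, with 0.8 kcal/mol either way covering eight cases out of ten; of the 393 ranked pairs the ranking survives in 383; for a single reaction energy the median shift is 0.5 kcal/mol: above a difference's 0.3 kcal/mol, yet under twice that; whether the continuum model is right in itself, these counts do not say. This pair's own difference changes by 2.1 kcal/mol between the two settings, outside the rule's 0.8 kcal/mol; in the gas phase no lower member can be named, while in the conductor-like model of acetonitrile the tert-butyl member lies lower.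

How often such an estimate holds was counted on some computed cases of the class; for further cases it may hold less often.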